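In `CC(C)C[C:10]([C:2](C)=[O:3])=[C:6]=[O:9].C[C:5]#[CH:7]>>CC(C)C[c:10]1[c:2](C)[o:3][c:5](C)[cH:7][c:6]1=[O:9]` the bonds to be made are O3-C5 and C6-C7, and none has to be broken outright. As drawn, from left to right, this step is a [4+2] cycloaddition of an alpha-oxoketene with an alkyne to a 4H-pyran-4-one.

What does each molecule bring? The alpha-oxoketene `C[C:2](=[O:3])[C:10](=[C:6]=[O:9])CC(C)C` holds the chain of atoms O3, C2, C10, C6, O9. C2 is the carbonyl carbon of an acetyl group: it bears a methyl group and is double-bonded to O3. C10 bears an isobutyl group and is joined to C2 by a single bond and to C6 by a double bond. C6 is the ketene carbon, with double bonds to C10 and to O9. The alkyne `[CH:7]#[C:5]C` is propyne: C5 bears a methyl group, C7 bears a hydrogen, and a triple bond joins the two.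

Which atoms meet? O3, the acetyl oxygen, bonds to C5, the alkyne carbon with the methyl group. C6, the ketene carbon, bonds to C7, the alkyne carbon with the hydrogen.

What becomes of the bonds between them? C2-C10 rises to a double bond. O3-C2 drops to a single bond, and C10-C6 drops to a single bond as well. C5-C7 drops to a double bond.

What is new in the product? `C[c:5]1[cH:7][c:6](=[O:9])[c:10](CC(C)C)[c:2](C)[o:3]1` has a six-membered ring closed through O3, with O9 as a carbonyl oxygen on C6, methyl groups on C2 and C5, and the isobutyl group on C10.

Counted from the separated molecules: electronic energies, gas phase, geometries from B3LYP-D3(BJ)/def2-SVP throughout. From M06-2X/def2-TZVP to ωB97M-V/def2-TZVP this step's barrier goes from 23.3 kcal/mol to 22.1 kcal/mol: by -1.2 kcal/mol. That move has a median of -1.0 kcal/mol in its class (127 steps computed alike) and runs from -1.6 kcal/mol to -0.3 kcal/mol in eight of ten: this step lies inside that span. For a next step of this class computed alike: add the class's median to the barrier at M06-2X/def2-TZVP and allow for 0.7 kcal/mol: in eight of ten or more of these steps the sum lay that near the barrier at ωB97M-V/def2-TZVP. On this step itself 23.3 kcal/mol with the median added gives 22.3 kcal/mol, 0.2 kcal/mol from the 22.1 kcal/mol at ωB97M-V/def2-TZVP: within that allowance; with nothing added the two barriers lie 1.2 kcal/mol apart; this step is one of the 127 steps counted.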